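Reading the groups off the drawing: `CC[NH+:8](CC)[BH3-:5].C[N:6]=[CH2:1]>>CC[N:8](CC)[BH2:5].C[NH:6][CH3:1]`. The step drawn here, read from left to right, is a transfer of two hydrogens from an amine borane to an imine. On the left, N8 carries two ethyl groups, H8 and B5, and has a formal plus charge. B5 carries H5 and two further hydrogens, with a formal minus charge. In the imine, N6 carries a methyl group and C1 is a methylene end, with C1-N6 drawn double. Note the pairing: H8 goes from nitrogen to nitrogen, H5 from boron to carbon. H8-N8 breaks and H8-N6 forms; B5-H5 breaks and H5-C1 forms. C1-N6 drops to a single bond. New on the right: N6 now bears the former H8, and C1 is a methyl group with the former H5 as its third hydrogen. N8 bears no hydrogen, B5 bears two, and neither has a formal charge.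

In this class two molecules meet at the saddle point; level, geometries and harmonic frequencies: B3LYP-D3(BJ)/def2-SVP, gas phase; both barriers count from the separated molecules. Zero-point energy is what a molecule's vibrations keep at absolute zero; a barrier takes in its change from starting point to saddle point. This step's barrier is 6.0 kcal/mol in electronic energy and 4.2 kcal/mol with zero-point energy: a correction of -1.8 kcal/mol. The corrections of 113 counted steps of the class have a median of -1.4 kcal/mol; four fifths lie from -1.9 kcal/mol to -0.8 kcal/mol; the step told here lies inside that range. Expect a further step's barrier with zero-point energy to be its electronic barrier less 1.4 kcal/mol, with a margin of 0.6 kcal/mol, as in at least four of five counted steps of the class. Applied here the rule yields 4.6 kcal/mol, the calculation 4.2 kcal/mol; that leaves 0.4 kcal/mol, which is inside the margin. This step's electronic barrier is better taken from ωB97M-V/def2-TZVP, which on the same geometries gives 14.5 kcal/mol.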